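`[CH2:6]=[S+:3][O-:5].C[C:9]#[C:7]c1ccc(C#N)cc1`

Two bonds have to be made here, C6-C9 and O5-C7. Nothing has to be broken outright: C6-S3 drops to a single bond, and C9-C7 is drawn as a triple bond on the left and as a double bond on the right. Here is the reaction as drawn, so that you can check each label yourself: `[CH2:6]=[S+:3][O-:5].C[C:9]#[C:7]c1ccc(C#N)cc1>>C[C:9]1=[C:7](c2ccc(C#N)cc2)[O:5][S:3][CH2:6]1`. As drawn, from left to right, this step is a 1,3-dipolar cycloaddition of a sulfine (a thiocarbonyl oxide) to an alkyne.

Read the left side with me. In `[CH2:6]=[S+:3][O-:5]`, C6 is a methylene end, doubly bonded to S3, and S3 carries O5; the formal charges are plus on S3 and minus on O5. In `C[C:9]#[C:7]c1ccc(C#N)cc1`, C9 bears the methyl group and C7 bears the benzene ring with the cyano group at its para position. Now the right side. In `C[C:9]1=[C:7](c2ccc(C#N)cc2)[O:5][S:3][CH2:6]1`, you find a ring of five atoms, running C9, C7, O5, S3, C6 and back to C9. The methyl group stays on C9, the ring with the cyano group stays on C7, and the formal charges are gone. So the three atoms C6, S3 and O5 span the two alkyne carbons, with C6 going to C9 and O5 going to C7. The cyano group takes no part in any bond change as drawn.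

The drawing leaves three things open, and we take them as we walk along the path. You need its conventions for that. What follows is electronic energy at B3LYP-D3(BJ)/def2-SVP in the gas phase wherever nothing else is named, with each barrier counted from the complex of the two partners. Charges are IAO charges and bond orders are Wiberg bond orders in the IAO basis.

Where does the transition state lie? The transition state comes at 25% of the stretch of the path in which the bonds change. Judged by how far the bond changes have come, the transition state is early.

Now look at C6-C9 and O5-C7 at that saddle point. At 25% of the stretch of the path in which the bonds change the electronic energy at B3LYP-D3(BJ)/def2-SVP in the gas phase is 19.7 kcal/mol above the complex of the two partners, with C6-C9 at 2.05 Å (bond order 0.43), O5-C7 at 2.58 Å (0.17).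

How high is that saddle point? The calculation arrives at a barrier in electronic energy above the complex of the two partners at B3LYP-D3(BJ)/def2-SVP in the gas phase that comes to 19.7 kcal/mol. Beside it stands a barrier in electronic energy above the complex of the two partners at ωB97M-V/def2-TZVP//B3LYP-D3(BJ)/def2-SVP in the gas phase that comes to 27.3 kcal/mol.

Do C6-C9 and O5-C7 change together or one after the other? Along the path C6-C9 changes before O5-C7. C6-C9 is half changed at 29% of the stretch of the path in which the bonds change, and O5-C7 is half changed at 67% of that stretch. The path has a single stage.

Now look at O5-C7 and C6-C9 once again. At 98% of the stretch of the path in which the bonds change the electronic energy at B3LYP-D3(BJ)/def2-SVP in the gas phase is 33.6 kcal/mol below the complex of the two partners, with C6-C9 at 1.53 Å (bond order 0.99), O5-C7 at 1.46 Å (0.96). At 98% of that stretch the path is not yet at its end: the energy there lies 19.9 kcal/mol above the minimum at the product end of the path. For the step as a whole, the calculation finds a reaction energy in electronic energy between the minima at the two ends of the path at B3LYP-D3(BJ)/def2-SVP in the gas phase that comes to -53.5 kcal/mol. Oxidised sulfur needs a larger basis than def2-SVP. On the same geometries the more reliable ωB97M-V/def2-TZVP gives this step a reaction energy of -45.1 kcal/mol.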